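`C#[C:3][CH:1](N)[C-:6]=[NH2+:2]`

Look at the bonds before anything else. C6-C3 forms and C1-C3 breaks, and these are the two events that you have to keep in view. Here is the whole step with its labels: `C#[C:3][CH:1](N)[C-:6]=[NH2+:2]>>C#[C:3]/[C:6]([NH2:2])=[CH:1]/N`.

What do the drawings tell you? In `C#[C:3][CH:1](N)[C-:6]=[NH2+:2]` the alkyne carbon C3 is attached to C1, which also carries an amino group and one hydrogen. Next to C1 stands C6, drawn with a negative formal charge and a double bond to N2, which is drawn with a positive one. In `C#[C:3]/[C:6]([NH2:2])=[CH:1]/N` the ethynyl group is attached to C6. It has moved from one carbon to its neighbour. N2-C6 drops to a single bond, C1-C6 rises to a double bond, and both formal charges are gone from the drawing.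

Which atoms close a ring at the saddle point? C1, C3 and C6, three of the four labelled atoms, while N2 stays outside that ring and N2-C6 changes there.

How high is the saddle point above the starting minimum, and how does that number depend on the level named beside it? How does the reaction energy depend on it? You need a convention before any energy: what follows is electronic energy at B3LYP-D3(BJ)/def2-SVP in the gas phase wherever nothing else is named, with each barrier counted from the minimum at the reactant end of the path.

With the geometry's own level you get a -42.3 kcal/mol reaction energy in electronic energy between the minima at the two ends of the path at B3LYP-D3(BJ)/def2-SVP in the gas phase. Take the next level in turn, and you find a -39.7 kcal/mol reaction energy in electronic energy between the minima at the two ends of the path at M06-2X/def2-TZVP//B3LYP-D3(BJ)/def2-SVP in the gas phase. For the barrier, set against B3LYP-D3(BJ)/def2-SVP, M06-2X/def2-TZVP//B3LYP-D3(BJ)/def2-SVP raises the barrier, counted from the minimum at the reactant end of the path, by 2.3 kcal/mol, both in electronic energy in the gas phase. Then the last level, where the step comes out with a -37.0 kcal/mol reaction energy in electronic energy between the minima at the two ends of the path at ωB97M-V/def2-TZVP//B3LYP-D3(BJ)/def2-SVP in the gas phase. As for its barrier, set against B3LYP-D3(BJ)/def2-SVP, ωB97M-V/def2-TZVP//B3LYP-D3(BJ)/def2-SVP raises the barrier, counted from the minimum at the reactant end of the path, by 5.3 kcal/mol, both in electronic energy in the gas phase. Now write the three barriers side by side in your notes: keeping the structures of the saddle point and of the minima on both sides as B3LYP-D3(BJ)/def2-SVP gave them, the barrier in electronic energy above the minimum at the reactant end of the path in the gas phase is 24.9 kcal/mol at B3LYP-D3(BJ)/def2-SVP, 27.2 kcal/mol at M06-2X/def2-TZVP and 30.2 kcal/mol at ωB97M-V/def2-TZVP.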